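`O=[c:3]1[o:7][c:8](-c2ccc(-c3ccccc3)s2)[n:2][s:1]1`

The five-membered ring of the reactant runs S1, C3, O7, C8, N2 and back to S1. C3 sits between S1 and O7 and carries an exocyclic carbonyl oxygen. C8 sits between O7 and N2 and carries a thiophene ring, which in turn bears a phenyl group. S1 is bonded to N2 and to C3, and no other substituent stands on the ring. The reaction to follow is `O=[c:3]1[o:7][c:8](-c2ccc(-c3ccccc3)s2)[n:2][s:1]1>>O=[C:3]=[O:7].c1ccc(-c2ccc([C:8]#[N+:2][S-:1])s2)cc1`. As drawn, from left to right, this step is a loss of carbon dioxide from a 1,3,4-oxathiazol-2-one to a nitrile sulfide. Two bonds break, C8-O7 and S1-C3. C3 and O7 leave with the exocyclic oxygen as carbon dioxide. C8, N2 and S1 stay on the thiophene ring as a chain, with C8-N2 drawn as a triple bond, a positive charge on N2 and a negative charge on S1.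

From these structures alone, the forecaster reasoned that the ring would open in one motion. It reasoned that conjugation with the thiophene ring would take some charge from the new dipole and would ease the barrier only a little. The forecaster reasoned that the great stability of carbon dioxide would favour the products. It reasoned that the poor stability of a nitrile sulfide would stand against this, with negative charge on sulfur next to positive charge on nitrogen. The forecaster concluded that the product side would lie above the reactant in electronic energy.

How high is the saddle point on this path? What follows is electronic energy at ωB97M-V/def2-TZVP on geometries from B3LYP-D3(BJ)/def2-SVP in the gas phase wherever nothing else is named, with each barrier counted from the reactant at its lowest located minimum. The calculation finds a 41.9 kcal/mol barrier in electronic energy above the reactant at its lowest located minimum at ωB97M-V/def2-TZVP//B3LYP-D3(BJ)/def2-SVP in the gas phase. The blind forecast of 33.0 kcal/mol for the barrier in electronic energy above the reactant at its lowest located minimum at ωB97M-V/def2-TZVP//B3LYP-D3(BJ)/def2-SVP in the gas phase lies 8.9 kcal/mol under the calculated value.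

What do other levels give on the same structures? Keeping the structures of the saddle point and of the minima on both sides as B3LYP-D3(BJ)/def2-SVP gave them, the barrier in electronic energy above the reactant at its lowest located minimum in the gas phase is 33.7 kcal/mol at B3LYP-D3(BJ)/def2-SVP, 34.5 kcal/mol at B3LYP/6-31G(d), 41.6 kcal/mol at M06-2X/6-31G(d) and 41.9 kcal/mol at ωB97M-V/def2-TZVP. What does each change of functional and basis do to the barrier? In electronic energy in the gas phase, the change from B3LYP-D3(BJ)/def2-SVP to B3LYP/6-31G(d)//B3LYP-D3(BJ)/def2-SVP moves the barrier, counted from the reactant at its lowest located minimum, by 0.8 kcal/mol, which counts as about the same. In electronic energy in the gas phase, the change from B3LYP-D3(BJ)/def2-SVP to M06-2X/6-31G(d)//B3LYP-D3(BJ)/def2-SVP raises the barrier, counted from the reactant at its lowest located minimum, by 7.9 kcal/mol.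

Which of the continuum models moves the barrier, and how far? With acetonitrile, going from the gas phase to a conductor-like polarizable continuum model of acetonitrile at B3LYP-D3(BJ)/def2-SVP, in electronic energy, moves the barrier, counted from the reactant at its lowest located minimum, by 1.0 kcal/mol, which counts as about the same, and going from the gas phase to the SMD (solvation model based on density) continuum model of acetonitrile at B3LYP-D3(BJ)/def2-SVP, in electronic energy, moves the barrier, counted from the reactant at its lowest located minimum, by 0.9 kcal/mol, which counts as about the same. With toluene, going from the gas phase to a conductor-like polarizable continuum model of toluene at B3LYP-D3(BJ)/def2-SVP, in electronic energy, moves the barrier, counted from the reactant at its lowest located minimum, by 0.5 kcal/mol, which counts as about the same, and going from the gas phase to the SMD (solvation model based on density) continuum model of toluene at B3LYP-D3(BJ)/def2-SVP, in electronic energy, moves the barrier, counted from the reactant at its lowest located minimum, by 0.7 kcal/mol, which counts as about the same.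

Where does the step lead? The path ends at a reaction energy of 17.8 kcal/mol in electronic energy between the minima at the two ends of the path at ωB97M-V/def2-TZVP//B3LYP-D3(BJ)/def2-SVP in the gas phase. The same minima show a reaction energy of 7.7 kcal/mol in electronic energy between the minima at the two ends of the path at B3LYP-D3(BJ)/def2-SVP in the gas phase. The two sides come to a reaction energy of 22.1 kcal/mol in electronic energy between the separate, relaxed molecules of the two sides at ωB97M-V/def2-TZVP//B3LYP-D3(BJ)/def2-SVP in the gas phase. The blind forecast of 7.0 kcal/mol for the reaction energy in electronic energy between the separate, relaxed molecules of the two sides at ωB97M-V/def2-TZVP//B3LYP-D3(BJ)/def2-SVP in the gas phase lies 15.1 kcal/mol under the calculated value.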